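The forecaster could see the two drawn reactants, the two products, the list of bonds that change, and the level and medium of the intended calculation; no computed energy, length or bond order was available to it. The reaction is `[N-:2]=[N+:4]=[N-:6].Fc1ccc([CH2:8][Br:7])cc1>>Fc1ccc([CH2:8][N:2]=[N+:4]=[N-:6])cc1.[Br-:7]`. As drawn, an anion of three nitrogen atoms meets a benzylic bromide that carries a fluorine atom opposite the methylene group on the ring. The N2-C8 bond forms, the C8-Br7 bond breaks, and bromide leaves with the negative charge. In what follows, partner A is `[N-:2]=[N+:4]=[N-:6]`, which bears N2, N4 and N6, and partner B is `Fc1ccc([CH2:8][Br:7])cc1`, which bears Br7 and C8.

From these structures the forecaster reasoned that N2 should approach C8 from the side opposite Br7 while the bond to bromine stretches. It thought that the ring would stabilise positive charge building up on the benzylic carbon, and that the fluorine would change this only slightly. The forecaster argued that a polar medium should stabilise the anion in the complex of the two partners, so that the barrier would lie above its value without a medium. The barrier it guessed rested on that reasoning. For the geometry, the forecaster assumed that the bond to bromine would stretch from its ordinary length, and that the new bond to nitrogen would still be longer than its final length. It judged that the benzylic stabilisation should keep the two changes close to symmetric, and the transition state was expected to be central.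

The geometry comes before any energy. In the optimised structures, the bond to the leaving group starts with C8-Br7 at 2.02 Å at the reactant end of the path and reaches C8-Br7 at 2.55 Å at the transition state. For this breaking bond, the forecast of 2.50 Å for C8-Br7 was 0.05 Å too short, which counts as a hit. The bond to nitrogen has N2-C8 at 2.43 Å, against N2-C8 at 1.49 Å at the product end of the path. The blind forecast of 2.10 Å for N2-C8 at the transition state was 0.33 Å too short.

How far each bond has come is a question of bond orders, and here the bond orders are of Wiberg's kind, in the IAO basis and the charges are IAO charges, at B3LYP-D3(BJ)/ma-def2-SVP (with p functions on hydrogen). The saddle point shows an N2-C8 bond order of 0.17 at the transition state and a C8-Br7 bond order of 0.42. Counted as progress, N2-C8 has covered 18% of the way to its product bond order, while C8-Br7 has covered 53% of the way to its product bond order. The two changes are thus less symmetric than the forecaster expected, with the breaking bond ahead of the forming one. The mean is the next quantity: on average the two forming and breaking bonds stand at 36% of their change in bond order. On the position of the saddle point along the path, the blind forecast that the transition state would be central does not hold: the transition state is early.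

The charges tell where the electrons are at that point. Bromine carries -0.16 e on Br7 at the reactant end of the path and -0.63 e on Br7 at the transition state. Between the fragments, partner A has given up 0.22 e of charge at the transition state.

The height of the barrier remains, and a convention is needed for it: unless something else is named, an energy here is an electronic energy at ωB97M-V/def2-TZVP on geometries from B3LYP-D3(BJ)/ma-def2-SVP (with p functions on hydrogen) in a conductor-like polarizable continuum model of acetonitrile, and a barrier is counted from the complex of the two partners; the geometries were optimised in that medium too. The two ends of the path are separated by a reaction energy of -21.5 kcal/mol in electronic energy between the minima at the two ends of the path at ωB97M-V/def2-TZVP//B3LYP-D3(BJ)/ma-def2-SVP (with p functions on hydrogen) in a conductor-like polarizable continuum model of acetonitrile. The climb from the complex to the saddle point comes out as a barrier of 13.1 kcal/mol in electronic energy above the complex of the two partners at ωB97M-V/def2-TZVP//B3LYP-D3(BJ)/ma-def2-SVP (with p functions on hydrogen) in a conductor-like polarizable continuum model of acetonitrile. Set against this value, the blind forecast of 14.0 kcal/mol for the barrier in electronic energy above the complex of the two partners at ωB97M-V/def2-TZVP//B3LYP-D3(BJ)/ma-def2-SVP (with p functions on hydrogen) in a conductor-like polarizable continuum model of acetonitrile was 0.9 kcal/mol too high, which counts as a hit.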